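`Fc1ccc([NH2+:5][BH3-:3])cc1.C[N:4]=[CH2:6]>>Fc1ccc([NH:5][BH2:3])cc1.C[NH:4][CH3:6]`

`C1CC([NH2+:5][BH3-:3])C1.C[N:4]=[CH2:6]>>C1CC([NH:5][BH2:3])C1.C[NH:4][CH3:6]`

One class holds both reactions shown: taken from left to right as drawn, either one is a transfer of two hydrogens from an amine borane to an imine.

One group is changed between the two structures: the 4-fluorophenyl member has a 4-fluorophenyl group on N5 where the cyclobutyl member has a cyclobutyl group. On the left-hand side of each stand two molecules. One is the amine borane, with N5 formally positive and bonded to B3, H5 and the changed group, and with B3 formally negative and carrying H3 among its three hydrogens. The other is the imine, whose C6 is a methylene end double-bonded to N4, and N4 carries a methyl group. On the right-hand side stand a neutral boron-nitrogen compound, with B3 carrying two hydrogens and N5 one, and dimethylamine, which holds N4 and C6. The bond changes are the same in both members. The H5-N4 bond and the H3-C6 bond form. The H5-N5 bond and the B3-H3 bond break. C6-N4 drops to a single bond. The changed group is bonded to N5 on both sides, directly on an atom whose bond to H5 breaks. In the 4-fluorophenyl member the fluorine stands para to N5 on a six-membered ring; in the cyclobutyl member the carbon bonded to N5 belongs to a four-membered ring.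

Which member has the lower, that is the more negative, reaction energy is said only for differences above 1.0 kcal/mol; the reaction energies compared come from the single level B3LYP-D3(BJ)/def2-SVP, for the gas phase; either member's reaction energy is a difference between the separate, relaxed molecules of the two sides: right-hand side less left-hand side; structures are not part of the comparison: reactants and products are those of B3LYP-D3(BJ)/def2-SVP, and so are the harmonic frequencies; the conditions behind a free energy are an ideal gas at 1 atm for each molecule, and 298.15 K.

In electronic energy, -35.1 kcal/mol is computed as the reaction energy of the 4-fluorophenyl member, -30.1 kcal/mol as that of the cyclobutyl member; the 4-fluorophenyl member's reaction energy is the lower of the two, by 5.0 kcal/mol.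

In free energy the 4-fluorophenyl member shows a reaction energy of -32.2 kcal/mol, the cyclobutyl member one of -28.7 kcal/mol: the 4-fluorophenyl member is lower in reaction energy by 3.5 kcal/mol.

Subtracting the 4-fluorophenyl member's reaction energy from the cyclobutyl member's gives the energy of a formal exchange: the cyclobutyl member's reaction forwards, the 4-fluorophenyl member's backwards.

The 4-fluorophenyl member's reaction energy shifts by +2.9 kcal/mol between electronic energy and free energy; the cyclobutyl member's shifts by +1.4 kcal/mol; the difference was +5.0 kcal/mol and becomes +3.5 kcal/mol: a change of 1.5 kcal/mol.

The count for this class covers 152 pairs built from 126 reactions: by size, reaction energies shift by 2.0 kcal/mol in the median and differences change by 0.4 kcal/mol; eight in ten differences change by no more than 0.8 kcal/mol; ranking is possible in electronic energy for 96 pairs: in free energy the ranking comes out the same in 84, opposite in none, too close to call in 12; the pairs counted for the class include this pair.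

Given a further pair from this class, take the difference in free energy to be its value in electronic energy: within 0.8 kcal/mol of that value eight times out of ten; the ranking is kept in 84 of 96 ranked pairs; one reaction energy alone shifts by 2.0 kcal/mol in the median, at least double the 0.4 kcal/mol of a difference; the accuracy of the harmonic treatment is not what these counts test.

In this pair the difference changes by 1.5 kcal/mol, outside the rule's 0.8 kcal/mol; in electronic energy as in free energy, the lower reaction energy belongs to the 4-fluorophenyl member.

How often such an estimate holds was counted on some computed cases of the class; for further cases it may hold less often.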